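`C[CH:8]([C:9](O)=[O:7])[CH:3](N)[OH:5]`

Notes on O7-H5, H5-O5 and C8-C3, the bonds to make and break here: `C[CH:8]([C:9](O)=[O:7])[CH:3](N)[OH:5]>>C[CH:8]=[C:9](O)[OH:7].N[CH:3]=[O:5]`. In this step, as in every member of its class, a hydrogen-oxygen bond forms, a carbon-carbon bond breaks, a hydrogen-oxygen bond breaks, a carbon-carbon single bond becomes a double bond, a carbon-oxygen single bond becomes a double bond and a carbon-oxygen double bond becomes a single bond; the members are steps that start from one molecule, all from two public data sets and recomputed here. For the class it counts which bonds change and which of them share an atom, nothing else in the molecule; no member has more than 10 non-hydrogen atoms. The reactant is a carboxylic acid with a substituted carbon next to the acid group. C9 is the acid carbon, with the carbonyl oxygen O7 and a hydroxyl group on it. C8, its neighbour, bears a methyl group and one hydrogen, and is also joined to C3. C3 bears an amino group, one hydrogen and the hydroxyl oxygen O5, whose hydrogen is H5. H5 passes from O5 to O7: O7-H5 forms and H5-O5 breaks. C8-C3 breaks, and the one molecule comes apart into two. C3-O5 rises to a double bond, C9-C8 rises to a double bond, and C9-O7 drops to a single bond. At the saddle point the reacting atoms O5, H5, O7, C9, C8 and C3 form a ring of six atoms. One product is `N[CH:3]=[O:5]`, formamide, with a new carbonyl group at C3 beside its amino group. The other is `C[CH:8]=[C:9](O)[OH:7]`, with a new carbon-carbon double bond and two hydroxyl groups on C9. Counted from the minimum at the reactant end of the path: electronic energies, gas phase, geometries from B3LYP-D3(BJ)/def2-SVP throughout. +2.1 kcal/mol: by so much this step's barrier moves from M06-2X/def2-TZVP, 31.0 kcal/mol, to ωB97M-V/def2-TZVP, 33.1 kcal/mol. Of its class 36 steps are computed alike: for them that move has a median of +1.7 kcal/mol, and eight of ten lie between +0.9 kcal/mol and +2.2 kcal/mol: this step lies inside that span. Take the barrier at M06-2X/def2-TZVP of a next step computed alike and add the median of its class; the barrier at ωB97M-V/def2-TZVP should lie within 0.8 kcal/mol of that: of the steps counted, eight of ten or more bear that out. If nothing is added, this step's barrier at M06-2X/def2-TZVP is 2.1 kcal/mol off the one at ωB97M-V/def2-TZVP; the sum with the median, 32.7 kcal/mol, is 0.4 kcal/mol off, within the allowance. This step is itself among the 36 steps counted.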